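`COC[C:3](=[C:4]=[O:8])[C:7](C)=[O:1].C[C:6]#[CH:2]`

What does exchanging the methoxymethyl group on C3 for an isobutyl group do to the barrier and the transition state of the reaction with propyne?

The answer starts from the structures. The methoxymethyl member is drawn as `COC[C:3](=[C:4]=[O:8])[C:7](C)=[O:1].C[C:6]#[CH:2]>>COC[c:3]1[c:4](=[O:8])[cH:2][c:6](C)[o:1][c:7]1C`. The isobutyl member starts from `C[C:7](=[O:1])[C:3](=[C:4]=[O:8])CC(C)C` and the same propyne, and it ends in `C[c:6]1[cH:2][c:4](=[O:8])[c:3](CC(C)C)[c:7](C)[o:1]1`. In both reactants, C3 carries the varied group and is doubly bonded to C4, which is in turn doubly bonded to O8. C3 is also joined to C7, which carries a methyl group and the carbonyl oxygen O1. In propyne, C6 carries the methyl group and C2 the hydrogen. Two bonds form: O1-C6 and C4-C2. The product of each member has a ring of six atoms. In that ring, C7-C3 rises to a double bond, C3-C4 and O1-C7 drop to single bonds, and C2-C6 drops from a triple to a double bond.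

Now the place of the change. The varied group sits on C3, an atom that gains no new bond. C3 stands directly next to C4, one end of the new C4-C2 bond, while C7 stands between C3 and O1. This leaves three questions open. How high is the barrier in each member? How do the two new bonds compare at each transition state? Where does each reaction end?

What follows is electronic energy at ωB97M-V/def2-TZVP on geometries from B3LYP-D3(BJ)/def2-SVP in the gas phase wherever nothing else is named, with each barrier counted from the separated molecules. On the first question, going from the methoxymethyl member to the isobutyl member raises the barrier in electronic energy above the separated molecules at ωB97M-V/def2-TZVP//B3LYP-D3(BJ)/def2-SVP in the gas phase by 1.8 kcal/mol, from 20.3 kcal/mol to 22.1 kcal/mol.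

The transition states come next. The bond orders are of Wiberg's kind, in the IAO basis and the charges are IAO charges, at B3LYP-D3(BJ)/def2-SVP. The bond to ask about at the outset is C4-C2, whose end C4 is the neighbour of the varied group. Its partner is O1-C6, reached from C3 only through C7. Which of the two has come further in the methoxymethyl member, and which in the isobutyl member? C4-C2 is further along than O1-C6 at the transition state of the methoxymethyl member, and C4-C2 is further along than O1-C6 at the transition state of the isobutyl member.

Where on the path do these saddle points lie? In the calculation, the transition state is early in both members.

Then come the lengths of the two new bonds and the charges on the four atoms that carry them. The two members are about the same in the O1-C6 distance, the C4-C2 distance, the charge on O1, the charge on C4, the charge on C6 and the charge on C2, all at the transition state.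

The last question concerns the end of the step, the two relaxed products set against their separated reactants. The reaction energy in electronic energy between the separate, relaxed molecules of the two sides at ωB97M-V/def2-TZVP//B3LYP-D3(BJ)/def2-SVP in the gas phase for the methoxymethyl member, -59.2 kcal/mol, and that for the isobutyl member, -59.8 kcal/mol, are about the same.

The method that supplied the geometries gives a second pair of barriers to set beside the first. The barrier in electronic energy above the separated molecules at B3LYP-D3(BJ)/def2-SVP in the gas phase for the methoxymethyl member, 13.4 kcal/mol, is lower than that for the isobutyl member, 15.9 kcal/mol.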